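`Fc1ccccc1[C:4]#[N+:6][S-:2].CS[CH:5]=[CH2:1]>>CS[C@H:5]1[S:2][N:6]=[C:4](c2ccccc2F)[CH2:1]1`

`Clc1ccccc1[C:4]#[N+:6][S-:2].CS[CH:5]=[CH2:1]>>CS[C@@H:5]1[S:2][N:6]=[C:4](c2ccccc2Cl)[CH2:1]1`

The two reactions drawn here belong to one class: read from left to right, each is a 1,3-dipolar cycloaddition of a nitrile sulfide to an alkene.

One atom separates the two structures: the 2-fluorophenyl member carries fluorine on its benzene ring, and the 2-chlorophenyl member carries chlorine at the same position. In each member the benzene ring is bonded directly to C4, a reacting atom that takes on a new bond, and the halogen stands on the ring carbon adjacent to the one bonded to C4. The nitrile sulfide is a chain of C4, N6 and S2, with a triple bond between C4 and N6, a formal positive charge on N6 and a formal negative charge on S2. Its partner is the same alkene in both members: C1 is a terminal methylene end, and C5 bears one hydrogen and a methylthio group. Two bonds form in each reaction, C4-C1 and S2-C5, and no bond breaks as drawn. C4-N6 drops to a double bond, and C1-C5 drops to a single bond. Each product is a neutral five-membered ring containing sulfur, nitrogen and three carbons. Its ring atoms run S2, N6, C4, C1, C5 and back to S2, with the halogen-bearing benzene ring on C4 and the methylthio group on C5.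

Either member's barrier starts from the separated molecules; both levels use one set of geometries, optimised at B3LYP-D3(BJ)/def2-SVP; all barriers here are electronic energies in the gas phase; a gap is called only where it is larger than 1.0 kcal/mol.

At B3LYP/def2-SVP the calculation gives 13.5 kcal/mol for the 2-fluorophenyl member and 12.0 kcal/mol for the 2-chlorophenyl member; between the two lies a gap of 1.5 kcal/mol, the 2-chlorophenyl member being the lower.

The 2-fluorophenyl member comes to a barrier of 4.5 kcal/mol at B3LYP-D3(BJ)/def2-SVP, the 2-chlorophenyl member to one of 2.6 kcal/mol; between the two lies a gap of 1.9 kcal/mol, the 2-chlorophenyl member being the lower.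

The barriers move by -9.0 kcal/mol for the 2-fluorophenyl member and by -9.4 kcal/mol for the 2-chlorophenyl member between B3LYP/def2-SVP and B3LYP-D3(BJ)/def2-SVP: the gap (the 2-chlorophenyl member's barrier less the 2-fluorophenyl member's) goes from -1.5 kcal/mol to -1.9 kcal/mol and so moves by 0.4 kcal/mol.

Across 522 counted pairs of 364 reactions in this class, barriers move by 9.3 kcal/mol in the median, gaps by 0.6 kcal/mol, each taken without its sign; in eight of ten pairs the gap moves by 1.8 kcal/mol at most; where the gap is called at B3LYP/def2-SVP, in 317 pairs, the order holds at B3LYP-D3(BJ)/def2-SVP in 227, turns in 8 and is too close to call in 82; this pair is one of those counted.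

Turning to a further pair of the class, the gap at B3LYP/def2-SVP carries over to B3LYP-D3(BJ)/def2-SVP as it is, within 1.8 kcal/mol in eight cases of ten; a single barrier is another matter: its median move, 9.3 kcal/mol, is at least twice the gap's, 0.6 kcal/mol; what is counted is what the change of level does to a pair's gap, not the error of either level.

The gap of this pair moves by 0.4 kcal/mol, which lies within the 1.8 kcal/mol that covers eight cases of ten; the 2-chlorophenyl member has the lower barrier at B3LYP/def2-SVP and at B3LYP-D3(BJ)/def2-SVP alike: the order holds.

How often such an estimate holds was counted on some computed cases of the class; for further cases it may hold less often.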